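`[BH3-:1][NH3+:7].C1CC([N:2]=[CH2:6])C1`

Exam question: trace the step below from its structures to its barrier and name the bonds that change.

Two bonds have to be made, H7-N2 and H1-C6, and two have to be broken, H7-N7 and B1-H1. Each of these four bonds has a hydrogen at one end: H7 in H7-N2 and H7-N7, H1 in H1-C6 and B1-H1. The reaction as drawn is `[BH3-:1][NH3+:7].C1CC([N:2]=[CH2:6])C1>>[BH2:1][NH2:7].C1CC([NH:2][CH3:6])C1`. The step drawn here, read from left to right, is a transfer of two hydrogens from an amine borane to an imine.

On the left, B1 is bonded to N7, with a formal minus charge on B1 and a formal plus charge on N7. H7 is one of the hydrogens on N7, and H1 is one of the hydrogens on B1. The imine has a double bond between N2 and C6, where C6 is a methylene end. It carries a four-membered carbon ring on its nitrogen. H7 moves from N7 to N2, and H1 moves from B1 to C6. C6-N2 drops to a single bond. B1 and N7 stay bonded to each other on the right-hand side, each with two hydrogens. The four-membered ring stands unchanged on both sides. The reactant side counts two molecules and the product side counts two molecules.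

What the structures leave open is where the transition state lies on the path and how high the barrier is. The answers come from the calculation. What follows is electronic energy at B3LYP-D3(BJ)/def2-SVP in the gas phase wherever nothing else is named, with each barrier counted from the complex of the two partners. The bond orders are of Wiberg's kind, in the IAO basis.

The atoms to watch are H7 and H1, each between its old and its new neighbour. Along the computed path, at 26% of the stretch of the path in which the bonds change the electronic energy at B3LYP-D3(BJ)/def2-SVP in the gas phase is 14.5 kcal/mol above the complex of the two partners, with H7-N2 at 1.57 Å (bond order 0.20), H1-C6 at 1.79 Å (0.13), H7-N7 at 1.08 Å (0.70), B1-H1 at 1.24 Å (0.82).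

Where does the transition state lie? The transition state comes at 41% of the stretch of the path in which the bonds change.

How high is that saddle point? The step has a barrier in electronic energy above the complex of the two partners at B3LYP-D3(BJ)/def2-SVP in the gas phase that comes to 18.2 kcal/mol. Beside it stands a barrier in electronic energy above the complex of the two partners at ωB97M-V/def2-TZVP//B3LYP-D3(BJ)/def2-SVP in the gas phase that comes to 23.0 kcal/mol.

How far along are the four forming and breaking bonds at that saddle point, by bond order? The four forming and breaking bonds have made 36% of their change in bond order at the transition state, on average: by that measure (under 40% early, over 60% late) it is early; where it lies on the way, in per cent of the stretch, is another measure. The path runs in one stage.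

Now the atoms to look at are N2 and C6, the new neighbours of H7 and H1, and B1 and N7, which they leave. Next, at 73% of the stretch of the path in which the bonds change the electronic energy at B3LYP-D3(BJ)/def2-SVP in the gas phase is 6.1 kcal/mol below the complex of the two partners, with H7-N2 at 1.02 Å (bond order 0.82), H1-C6 at 1.14 Å (0.81), H7-N7 at 1.74 Å (0.09), B1-H1 at 1.73 Å (0.14).

In the calculation, the point at 73% of that stretch is not the path's end: its energy stands 15.6 kcal/mol above the minimum at the product end of the path. The calculation gives a reaction energy of -21.7 kcal/mol in electronic energy between the minima at the two ends of the path at B3LYP-D3(BJ)/def2-SVP in the gas phase.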